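The forecaster thought first of a ring contraction. In the reactant `CC1C=[N:3][C:1](=O)[CH:7]=[C:5]1O`, N3 is bonded to the carbonyl carbon C1, C1 is bonded to C7, and C7 is doubly bonded to C5, the carbon that carries the hydroxyl group. In the product `CC1C=[N:3][C:5]1(O)[CH:7]=[C:1]=O`, N3 is attached to C5. The six-membered ring has become a four-membered one, and C7 and C1 stand outside it as a ketene unit. As drawn, C5-N3 forms and C1-N3 breaks, while C5-C7 drops to a single bond and C1-C7 rises to a double bond. The reacting atoms N3, C1, C7 and C5 make up a ring of four atoms at the saddle point.

The forecaster pictured nitrogen sliding along the three-carbon unit from one end to the other. It reasoned that such a shift of nitrogen has no easy path with good orbital overlap. The forecaster argued that the bond to be broken is stabilised by conjugation with the carbonyl group, and that C5 would have to pyramidalise as the ring shrinks. For these reasons the barrier was expected to be high. The forecaster mistakenly credited the reactant with cyclic conjugation, which its saturated methyl-bearing ring carbon rules out, and judged that the product gives this up, so the saddle point should lie late, close to the product. For the geometry it expected the old bond to nitrogen to be stretched, and it expected the new bond to nitrogen to be somewhat longer than the old one.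

The geometry comes before the energy. For the bond being made, the calculation gives a C5-N3 distance of 2.15 Å at the transition state, against a C5-N3 distance of 1.50 Å at the product end of the path. On this length: the blind forecast of 2.15 Å for C5-N3 at the transition state came out exactly right, which counts as a hit. For the bond being given up, the calculation starts from a C1-N3 distance of 1.44 Å at the reactant end of the path and arrives at a C1-N3 distance of 2.01 Å at the transition state. On this second length: the forecast of 2.05 Å for C1-N3 came out 0.04 Å too long, which counts as a hit.

How much bonding do these distances carry? A word on definitions is needed here: bond orders are Wiberg bond orders in the IAO basis and charges are IAO charges, at B3LYP-D3(BJ)/def2-SVP. The calculation assigns a bond order of 0.39 for C5-N3 at the transition state and a bond order of 0.34 for C1-N3. The carbon framework shows a bond order of 1.16 for C5-C7 and a bond order of 1.46 for C1-C7. Nitrogen carries a charge of -0.28 e on N3 at the reactant end of the path and a charge of -0.41 e on N3 at the transition state. Counted as progress, C5-N3 has made 41% of its change in bond order, and C1-N3 has made 68% of its change in bond order. By the calculation, the two forming and breaking bonds have made 54% of their change in bond order on average, with a synchronicity of 0.75 at the transition state; along the path the bonds change in one stage. On the position of the saddle point along the path: the blind forecast that the transition state would be late does not hold: the transition state is central.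

There remains the height of the saddle point. As to convention, what follows is electronic energy at ωB97M-V/def2-TZVP on geometries from B3LYP-D3(BJ)/def2-SVP in the gas phase wherever nothing else is named, with each barrier counted from the minimum at the reactant end of the path. Between the two ends the calculation gives a 37.2 kcal/mol reaction energy in electronic energy between the minima at the two ends of the path at ωB97M-V/def2-TZVP//B3LYP-D3(BJ)/def2-SVP in the gas phase. For the climb itself it gives a barrier of 79.6 kcal/mol in electronic energy above the minimum at the reactant end of the path at ωB97M-V/def2-TZVP//B3LYP-D3(BJ)/def2-SVP in the gas phase. On the barrier: the blind forecast of 45.0 kcal/mol for the barrier in electronic energy above the minimum at the reactant end of the path at ωB97M-V/def2-TZVP//B3LYP-D3(BJ)/def2-SVP in the gas phase came out 34.6 kcal/mol too low.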